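What happens to this molecule when it gives off acetylene, and how high is the barrier of that step?

Let us start from the drawing: `C#[C:1][CH2:8][N:5](N=C)[CH3:7]>>C=N[N+:5](=[CH2:7])[CH2-:8].C#[CH:1]`. In this step a carbon-hydrogen bond forms, a carbon-carbon bond breaks, a carbon-hydrogen bond breaks and a carbon-nitrogen single bond becomes a double bond; the steps of its class, steps that start from one molecule, taken from two public data sets and computed anew, all share this pattern of bonds between the same elements. In the steps of one class the same bonds change and the same ones share an atom; the members have at most 10 non-hydrogen atoms.

Look at N5 in `C#[C:1][CH2:8][N:5]([CH3:7])N=C`. It carries three groups: the methyl carbon C7, the methylene carbon C8 and a second nitrogen, which is double-bonded to a methylene end. C8 stands next to the alkyne: its neighbour C1 is the inner carbon of the triple bond, and the outer carbon bears the terminal hydrogen. C7 bears three hydrogens, and H7 is one of them. In this one step, C7-H7 breaks, C8-C1 breaks and C1-H7 forms, and H7 ends up on the inner alkyne carbon. At the saddle point, C1, H7, C7, N5 and C8 form a ring of five atoms. C7-N5 rises to a double bond. Two molecules come out of the step: acetylene, `C#[CH:1]`, where C1 now bears the former H7, and `C=N[N+:5](=[CH2:7])[CH2-:8]`, whose new features are the double bond from the positively charged N5 to C7 and a formal negative charge on the methylene carbon C8.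

Both barriers count from the minimum at the reactant end of the path, at B3LYP-D3(BJ)/def2-SVP in the gas phase, with geometries and harmonic frequencies of that level; in this class one molecule passes through the saddle point. Zero-point energy is what a molecule's vibrations keep at absolute zero; a barrier takes in its change from starting point to saddle point. This step's barrier is 71.2 kcal/mol in electronic energy and 67.4 kcal/mol with zero-point energy: a correction of -3.8 kcal/mol. Among 69 steps of this class the correction runs from -6.5 kcal/mol to -4.4 kcal/mol in four cases of five, with -5.8 kcal/mol as its median; the step told here lies over that range. The rule to carry over: electronic barrier less 5.8 kcal/mol gives the barrier with zero-point energy, within 1.4 kcal/mol for at least four in five counted steps. For this step the median correction gives 65.4 kcal/mol, the computed barrier 67.4 kcal/mol: a gap of 2.0 kcal/mol, outside the margin.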